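Student: Here is the step, `[CH2:5]=[O+:3][O-:1].Fc1cc(F)cc(C[OH:4])c1>>Fc1cc(F)cc(C[O:4][CH2:5][O:3][OH:1])c1`: which bonds have to be made and broken?

Tutor: Two bonds have to be made, C5-O4 and O1-H4, and one has to be broken, O4-H4. The step drawn here, read from left to right, is an addition of the O-H bond of a single water or alcohol molecule across a carbonyl oxide, computed in the gas phase.

Let us take the molecules one at a time, beginning on the left with `[CH2:5]=[O+:3][O-:1]`. It is a chain of three heavy atoms, C5, O3 and O1, and it is neutral overall. C5 is the methylene end of the chain, joined to O3 by a double bond. O3 carries a formal positive charge, and O1, at the other end of the chain, carries a formal negative charge.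

The second molecule on the left is `[OH:4]Cc1cc(F)cc(F)c1`, a benzyl alcohol. Its ring bears two fluorine atoms, each meta to the side chain, and O4 is the oxygen of the hydroxyl group at the end of that side chain.

The right side holds one molecule, `[OH:1][O:3][CH2:5][O:4]Cc1cc(F)cc(F)c1`. In it O4 is an ether oxygen, bonded to C5 and to the benzylic carbon. The former H4 stands on O1, and that end of the molecule is a hydroperoxide. C5-O3 drops to a single bond. The product is drawn with no formal charge on O3 or O1.

The class is one in which two molecules become one; everything here is at B3LYP-D3(BJ)/def2-SVP in the gas phase, the geometries and harmonic frequencies too; the two reaction energies told here are taken between the separate, relaxed molecules of the two sides, as the product side's energy less the reactant side's. In electronic energy the reaction energy is -55.7 kcal/mol, with zero-point energy -52.0 kcal/mol: this step's correction comes to +3.7 kcal/mol. The correction is a change in zero-point energy, the energy that every vibration keeps even at absolute zero: where two molecules join, part of their translation and rotation turns into new vibrations, which add to the product side's zero-point energy. Taking every class together, over 22,029 computed steps in which two molecules become one, none larger than 28 non-hydrogen atoms, the correction has a median of +4.5 kcal/mol, and four in five lie between +3.4 kcal/mol and +5.6 kcal/mol; for a step whose class is not counted, that gives: electronic reaction energy plus 4.5 kcal/mol, margin 1.1 kcal/mol. That margin comes from the classes counted, most of them cycloadditions, and holds less often outside them. Narrowed to this class (95 counted steps) the median correction is +3.7 kcal/mol and four in five fall between +2.9 kcal/mol and +4.9 kcal/mol; the step told here stands inside that range. The class's rule gives a further step's reaction energy with zero-point energy as its electronic reaction energy plus 3.7 kcal/mol, give or take 1.2 kcal/mol, that range's farthest reach from its median; the two margins come from how far the corrections scatter; the error of the level itself is in neither. Worked on this step, the rule by the count of molecules gives -51.2 kcal/mol; computed: -52.0 kcal/mol; 0.8 kcal/mol apart, inside the count's margin of 1.1 kcal/mol. The class's rule on this step: -55.7 kcal/mol plus 3.7 kcal/mol gives -52.0 kcal/mol, which is the computed value to the tenth; the nearer estimate is the class's.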